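`[CH2:4]=[CH:8][CH:2]=[CH2:1].C/[N:3]=[CH:6]/C1CCC1`

We begin with the ring of six reacting atoms at the saddle point, C1, C2, C8, C4, C6 and N3, and we put the step that holds it on the board: `[CH2:4]=[CH:8][CH:2]=[CH2:1].C/[N:3]=[CH:6]/C1CCC1>>C[N:3]1[CH2:1][CH:2]=[CH:8][CH2:4][C@@H:6]1C1CCC1`.

The step drawn here, read from left to right, is a hetero-Diels-Alder reaction of a diene with a heterodienophile.

Let us read the drawing slowly. The diene has four carbons in a row, C4, C8, C2 and C1. Its partner has a carbon-nitrogen double bond, C6-N3, with a cyclobutyl group on C6 and a methyl group on N3. Two bonds form, C4-C6 and C1-N3. C4-C8 drops to a single bond, C2-C1 drops to a single bond, C6-N3 drops to a single bond, and C8-C2 rises to a double bond. The transition state is endo, with cyclobutyl as the reference group.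

The saddle point and the minima on both sides are optimised at B3LYP-D3(BJ)/def2-SVP. Every other level we write up here is a single point on those structures. So what is open? How high is the barrier at each level, what is the reaction energy, and how far does each barrier stand from the one at the geometry's own level?

The setting, unless another is named: electronic energy, B3LYP-D3(BJ)/def2-SVP, the gas phase, with a barrier measured from the separated molecules.

We start where the structures were found. The calculation gives a 20.0 kcal/mol barrier at B3LYP-D3(BJ)/def2-SVP in the gas phase, in electronic energy, above the separated molecules. For the whole step we write down a -32.5 kcal/mol reaction energy at B3LYP-D3(BJ)/def2-SVP in the gas phase, in electronic energy, between the separate, relaxed molecules of the two sides.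

Now we change the basis set and nothing else. The next entry on the board is a 23.8 kcal/mol barrier at B3LYP-D3(BJ)/def2-TZVP//B3LYP-D3(BJ)/def2-SVP in the gas phase, in electronic energy, above the separated molecules. Beside it we write a -24.2 kcal/mol reaction energy at B3LYP-D3(BJ)/def2-TZVP//B3LYP-D3(BJ)/def2-SVP in the gas phase, in electronic energy, between the separate, relaxed molecules of the two sides. How far is this barrier from our starting number? Set against B3LYP-D3(BJ)/def2-SVP, B3LYP-D3(BJ)/def2-TZVP//B3LYP-D3(BJ)/def2-SVP raises the barrier, counted from the separated molecules, by 3.8 kcal/mol; both barriers are in electronic energy in the gas phase.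

Then comes a second functional, and we take its two basis sets one after the other. We open with the basis set of the optimisation, and the board receives a 23.3 kcal/mol barrier at ωB97X-D/def2-SVP//B3LYP-D3(BJ)/def2-SVP in the gas phase, in electronic energy, above the separated molecules. The step as a whole comes out at a -40.5 kcal/mol reaction energy at ωB97X-D/def2-SVP//B3LYP-D3(BJ)/def2-SVP in the gas phase, in electronic energy, between the separate, relaxed molecules of the two sides. What is the distance from our starting number? Set against B3LYP-D3(BJ)/def2-SVP, ωB97X-D/def2-SVP//B3LYP-D3(BJ)/def2-SVP raises the barrier, counted from the separated molecules, by 3.3 kcal/mol; both barriers are in electronic energy in the gas phase.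

The other basis set brings a 26.6 kcal/mol barrier at ωB97X-D/def2-TZVP//B3LYP-D3(BJ)/def2-SVP in the gas phase, in electronic energy, above the separated molecules. Next to that entry stands a -32.9 kcal/mol reaction energy at ωB97X-D/def2-TZVP//B3LYP-D3(BJ)/def2-SVP in the gas phase, in electronic energy, between the separate, relaxed molecules of the two sides. And the distance this time? Set against B3LYP-D3(BJ)/def2-SVP, ωB97X-D/def2-TZVP//B3LYP-D3(BJ)/def2-SVP raises the barrier, counted from the separated molecules, by 6.6 kcal/mol; both barriers are in electronic energy in the gas phase.

A third functional closes the round, with one basis set. Here we write down a 25.7 kcal/mol barrier at ωB97M-V/def2-TZVP//B3LYP-D3(BJ)/def2-SVP in the gas phase, in electronic energy, above the separated molecules. The step as a whole stands at a -32.7 kcal/mol reaction energy at ωB97M-V/def2-TZVP//B3LYP-D3(BJ)/def2-SVP in the gas phase, in electronic energy, between the separate, relaxed molecules of the two sides. One distance remains to be entered. Set against B3LYP-D3(BJ)/def2-SVP, ωB97M-V/def2-TZVP//B3LYP-D3(BJ)/def2-SVP raises the barrier, counted from the separated molecules, by 5.7 kcal/mol; both barriers are in electronic energy in the gas phase.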